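You asked what this rhodium complex does next, and the answer starts with the drawing: `[RhH2+:5]<-1<-2(<-[P:4](CCC[P:7]1(C)C)(C)C)(<-[CH2:2]=[CH:3]2CN(C1NCC[N:6]=1)c1c(Cl)cccc1Cl)<-[OH:1]C>>[RhH+:5]<-1(<-[P:4](C)(C)CCC[P:7]1(C)C)(<-[OH:1]C)[C@@H:3]([CH3:2])CN(C1NCC[N:6]=1)c1c(cccc1Cl)Cl`. Begin at the far end, at a benzene ring with a chlorine on each carbon beside its nitrogen. That nitrogen carries a five-membered ring with two further nitrogens, one of them N6, and also a methylene group leading to the alkene carbons C3 and C2. From those carbons we arrive at Rh5. An arrow shows a ligand atom that lends electrons to the metal, and neighbouring carbons with arrows are held side-on as one unit. In the starting complex Rh5 bears bis(dimethylphosphino)propane and methanol. P4 and P7 form a six-membered ring with Rh5 through the propane chain, each with a pair of methyl groups, and the methanol oxygen carries H1. Besides H5, a second hydrogen sits on Rh5 and stays there. The neural network potential OrbMol v2 supplied both energies and geometries. The system bears one positive charge overall, and no counterion was included.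

Now for the atoms that move. What happens here is a hydride shift from a cationic rhodium dihydride to the end carbon of a bound alkene. C2-H5 forms, and Rh5-H5 and Rh5-C2 pass into an agostic contact. The end structure shows Rh5 bonded to C3, with C2 and H5 now part of a methyl group on C3.

The drawing leaves some questions open. How does the alkene face H5 at the start? What becomes of H5 and C2 at the end? What happens between H1 and N6? At the start the alkene is already lined up with the bond from Rh5 to H5. At the end H5 and C2 are held by Rh5 in an agostic contact, which the drawing does not show. The contact H1···N6 is 1.6 Å at all three points.

Follow the shape through the step. Rh5-H5 is 1.57 Å before the step, 1.62 Å at the saddle point and 1.84 Å after the step. Rh5-C2 moves from 2.25 Å through 2.24 Å at the transition state to 2.31 Å. After the step C2-H5 is 1.19 Å. The saddle-point length of C2-H5 is left out, as the method fixes it less well. C3-C2 runs from 1.38 Å through 1.42 Å in the transition structure to 1.49 Å. At the transition state Rh5-C3 is 2.17 Å, after the step 2.08 Å. The phosphorus atoms take part as well. Rh5-P7 passes from 2.36 Å through 2.32 Å at the transition state to 2.23 Å, and before the step Rh5-P4 is 2.26 Å, at the transition state 2.30 Å, after the step 2.35 Å. The angle C3-Rh5-H5 reads about 85° at the saddle, against about 100° before the step and 70° after the step.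

Last come the energies. OrbMol v2 aims to copy ωB97M-V/def2-TZVPD; a small network taught at this level on similar steps corrected the electronic energies. Zero-point energy is not part of the electronic energies, and a hydrogen moves in this step. The scale is gas-phase electronic energy, from the starting form. The forward step has a barrier that comes to 2.7 kcal/mol. One starting conformer underlies the barrier. One arrangement of the ligands was computed. The step ends 2.8 kcal/mol below its start, and the end form faces a return barrier of 5.5 kcal/mol. One barrier of the step, forward or back, is near the error of the method. This is a single step of the cycle, from a complex taken as already formed.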